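In `Brc1ccc(/[CH:3]=[CH:7]/[CH2:4][B:8]2OCCO2)cc1>>Brc1ccc([C@H:3]([CH:7]=[CH2:4])[B:8]2OCCO2)cc1`, a para-bromophenyl ring stands on one end of the carbon-carbon double bond of the reactant, and a methylene group carrying boron stands next to the other end. The step drawn here, read from left to right, is a 1,3-borotropic shift of an allylboron compound. The three carbons of the allyl unit are C3, C7 and C4. C3 bears the aryl ring and one hydrogen, C7 bears one hydrogen, and C4 is the methylene carbon, with two hydrogens and the boron atom B8. The double bond joins C3 and C7, and the aryl ring and C4 are drawn trans across it. B8 is a neutral, three-coordinate boron: besides C4 it carries two oxygen atoms, and these are tied together by a two-carbon bridge, so boron, both oxygens and both bridge carbons make a five-membered ring. That ring is the same on both sides of the arrow, and so are the bromine and the benzene ring that holds it, para to the allyl chain. The reactant has no stereocentre, and reactant and product are isomers. B8-C3 forms and B8-C4 breaks, so boron passes from one end of the allyl unit to the other. In the same step, C4-C7 rises to a double bond and C7-C3 drops to a single bond. The product has a new stereocentre at C3, drawn as a single enantiomer, which bears the aryl ring, one hydrogen, B8 and a vinyl group ending in the methylene carbon C4. Both barriers are electronic energies in the gas phase, counted from the reactant at its lowest located minimum, on geometries from B3LYP-D3(BJ)/def2-SVP. The barrier of this step: 44.5 kcal/mol at B3LYP/def2-SVP; 42.0 kcal/mol at B3LYP-D3(BJ)/def2-SVP; the move, -2.5 kcal/mol. Its class, 47 steps computed alike, has a median of -2.5 kcal/mol for that change, with eight of ten from -3.0 kcal/mol to -1.5 kcal/mol: this step lies inside that span. For a next step of this class computed alike: add the class's median to the barrier at B3LYP/def2-SVP and allow for 1.0 kcal/mol: so near the sum came to the barrier at B3LYP-D3(BJ)/def2-SVP in eight of ten or more of these steps. For this step the sum is 42.0 kcal/mol and the barrier at B3LYP-D3(BJ)/def2-SVP 42.0 kcal/mol: 0.0 kcal/mol apart, within the allowance.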